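How high is the barrier for `CC[C:6](CC)=[O+:1][O-:7].C[OH:3]>>CC[C:6](CC)([O:1][OH:7])[O:3]C`, and what does its transition state look like?

Let us take this slowly, beginning where the forecaster began, with the structures and nothing else. On seeing the left-hand molecule, the forecaster thought that it carried positive charge on C6 and negative charge on O7. The forecaster reasoned that a protic partner could then do two things at once.

Before following that thought, let us read the drawing together. The step drawn here, read from left to right, is a gas-phase addition of the O-H bond of a single water or alcohol molecule across a carbonyl oxide. Partner A is `CC[C:6](CC)=[O+:1][O-:7]`, which bears O1, C6 and O7, and partner B is `C[OH:3]`, which bears O3 and H3. C6 carries two ethyl groups and is joined to O1, and O1 is joined to O7. On the other side, O3 carries a methyl group and H3. Compare the two sides of the arrow and you can read off the changes: C6-O3 forms, O7-H3 forms, O3-H3 breaks, and C6-O1 drops to a single bond. In the product, C6 holds both O1 and O3, and the former H3 sits on O7.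

Now back to the forecaster's line of thought. The forecaster reasoned that O3 would attack the electrophilic carbon C6 while H3 passed to the basic oxygen O7. The forecaster reasoned that the two ethyl groups would donate electron density into the carbonyl oxide. It reasoned that C6 would then be less electrophilic and the barrier would be raised. It thought that the ethyl groups would also stand in the way of O3. The forecaster assumed that the methyl group would make partner B a somewhat better nucleophile than water and would offset part of this. The forecaster judged the barrier from these competing effects.

For the geometry, the forecaster reasoned that the attack on C6 would run ahead of the proton transfer. It expected C6-O3 to be partly formed but still long. The forecaster reasoned that O3-H3 would stretch only in part because O7 should be a strong acceptor of the proton. The forecaster concluded that the transition state would be central because the new carbon-oxygen bond would be only partly formed while the carbonyl oxide would already be losing its double-bond character.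

Now we can go through the calculation, one item at a time. One convention comes before any energy: barriers are counted from the complex of the two partners; unless something else is named they are given in free energy (harmonic, 1 atm), in the gas phase, at ωB97M-V/def2-TZVP//B3LYP-D3(BJ)/def2-SVP. The path has a single stage.

Look at the frontier orbitals of the two partners. The gap from the HOMO of partner A to the LUMO of partner B at B3LYP-D3(BJ)/def2-SVP, 7.4 eV, is larger than the gap from the HOMO of partner B to the LUMO of partner A at B3LYP-D3(BJ)/def2-SVP, 5.7 eV. The two orbitals of that second pairing are the HOMO of partner B at -7.3 eV at B3LYP-D3(BJ)/def2-SVP and the LUMO of partner A at -1.6 eV at B3LYP-D3(BJ)/def2-SVP.

Next come the energies, and with them the height you asked about. Over the whole step there is a -28.8 kcal/mol reaction energy in free energy (harmonic, 1 atm) between the minima at the two ends of the path at ωB97M-V/def2-TZVP//B3LYP-D3(BJ)/def2-SVP in the gas phase. The calculation finds a barrier in free energy (harmonic, 1 atm) above the complex of the two partners at ωB97M-V/def2-TZVP//B3LYP-D3(BJ)/def2-SVP in the gas phase that comes to 7.4 kcal/mol. The blind forecast of 9.0 kcal/mol for the barrier in free energy (harmonic, 1 atm) above the complex of the two partners at ωB97M-V/def2-TZVP//B3LYP-D3(BJ)/def2-SVP in the gas phase came out 1.6 kcal/mol too high, which counts as a hit.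

Now your question about the look of the transition state, taken bond by bond. The length to ask about now is C6-O3. The product has C6-O3 measuring 1.42 Å at the product end of the path, and the optimised saddle point has C6-O3 measuring 2.05 Å at the transition state. The forecast of 1.90 Å for C6-O3 came out 0.15 Å too short, which counts as a hit.

Turn to the bond that breaks. The path opens with O3-H3 measuring 0.99 Å at the reactant end of the path and reaches O3-H3 measuring 1.10 Å at the transition state. The forecast of 1.10 Å for O3-H3 came out exactly right, which counts as a hit.

The hydrogen also has a new partner to look at. In the computed product there is O7-H3 measuring 0.98 Å at the product end of the path, and the saddle point has O7-H3 measuring 1.40 Å at the transition state. Set beside each other, O3-H3 at the transition state, 1.10 Å, is shorter than O7-H3, 1.40 Å.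

Lengths alone leave one thing open, which is how far each bond has come, so we need a second measure. For that measure, the charges are IAO charges and the bond orders are of Wiberg's kind, in the IAO basis, at B3LYP-D3(BJ)/def2-SVP. The saddle point carries a C6-O3 bond order of 0.31 at the transition state, an O7-H3 bond order of 0.32 and an O3-H3 bond order of 0.57. The link between carbon and the peroxide chain shows a C6-O1 bond order of 1.34.

Each of the three bonds can also be placed on its own scale. C6-O3 has made 32% of its change in bond order; O7-H3 has made 27% of its change in bond order; O3-H3 has made 25% of its change in bond order. For the two bonds to hydrogen, at the transition state, O7-H3 and O3-H3 are about equally far along, and along the path O7-H3 and O3-H3 change together. On average the three forming and breaking bonds stand at 28% of their change in bond order at the transition state, with a synchronicity of 0.93 at the transition state. The blind forecast that the transition state would be central does not hold: the saddle point is early.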